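Take the reaction as drawn, `N#Cc1ccc(/[CH:9]=[CH:5]/[CH2:3][SiH3:7])cc1>>N#Cc1ccc([C@H:9]([CH:5]=[CH2:3])[SiH3:7])cc1`, and read the reacting atoms one by one, from the benzene ring outward. What sits on C9? It carries one hydrogen and the benzene ring, and on the opposite carbon of that ring stands a cyano group. C9 is joined by a double bond, drawn trans, to C5, which bears one hydrogen besides its two carbon neighbours. Next comes C3, a methylene carbon, and on it sits Si7, the silicon of a silyl group with three hydrogens. So you have a chain of three carbons, C9, C5 and C3, with the ring at one end and silicon at the other.

Now look at the right-hand side. What has changed? Silicon sits on C9, the carbon that holds the ring, and the other end of the chain is a methylene end, doubly bonded to C5.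

As drawn, from left to right, this step is a 1,3-silyl shift of an allylsilane.

Let us go through it bond by bond. Which bonds have to change? Si7-C9 forms. Si7-C3 breaks. C3-C5 rises to a double bond. C5-C9 drops to a single bond. That is one bond made and one bond lost, and two bonds of the chain that change their order.

What stays as it was? Every hydrogen keeps its atom: three on Si7, two on C3, one on C5, one on C9. The benzene ring stays on C9 and the cyano group on the ring throughout, and their bonds stand on neither side of the list of changes. The silyl group is the one group that changes its carbon.

And what does the product carry at C9? You can count four different groups there: the hydrogen, the silyl group, the cyano-bearing benzene ring and the new vinyl arm of C5 and C3. C9 is therefore a stereocentre in the product, drawn as one configuration, while the reactant has none.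

Counted from the minimum at the reactant end of the path, the energies are electronic, at B3LYP-D3(BJ)/def2-SVP in the gas phase; how far a bond has come is measured by the share made of its change in Wiberg bond order from end to end of the path. This step's barrier is 47.0 kcal/mol and its reaction energy +6.7 kcal/mol. The saddle point in numbers: Si7-C9 2.35 Å (bond order 0.24) and Si7-C3 2.44 Å (bond order 0.20). There the two forming and breaking bonds have come 53% of their way on the mean; in its class, 45 steps computed alike, the median is 52% and eight of ten lie between 50% and 54%: this step lies at the upper edge of that span, within a point of its end. These steps split at their median reaction energy, +4.2 kcal/mol: the less uphill half has its saddle points at a median of 51%, the other half at 53%: in this class the bonds have come less far at the saddle points of the less uphill steps; this step is of the more uphill half. The 116 classes computed alike, cut in three by their median reaction energies: in the most downhill third (-107.7 kcal/mol to -31.9 kcal/mol) the classes' saddle points lie at a median of 27%, in the middle third at 40%, in the third at the uphill end (-6.0 kcal/mol to +37.8 kcal/mol) at 51%; this step's class, at +4.2 kcal/mol, is of the last third; for related steps textbooks know this direction, the more downhill the earlier the saddle point, as the Hammond postulate. Of every 100 steps of this step's class 0 have the bond in Si7-C9's place further along at the saddle point, 100 the one in Si7-C3's place, and in 0 the two are level or no call can be made; in this step Si7-C3 is the further along. A next step of this step's class has 2 points to allow for around the class's median: eight of ten or more of its steps keep within that; less far the less uphill that next step is.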